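Problem. Two molecules exchange fragments as drawn: `[H]/N=[C:4](/C)[CH:3]=C.[H]/N=[C:5](/C)[NH2:2]>>[H]/N=[C:4](C)\[C:5](C)=N/[H].C=[CH:3][NH2:2]`. How high is the barrier of this step, and where along the way does its transition state lie? The convention for the answer: energies are given in electronic energy at ωB97M-V/def2-TZVP//B3LYP-D3(BJ)/def2-SVP in the gas phase, unless something else is named, and a barrier is counted from the separated molecules.

Solution. What has to be known first is who carries what: partner A is `[H]/N=[C:4](/C)[CH:3]=C`, which bears C3 and C4, and partner B is `[H]/N=[C:5](/C)[NH2:2]`, which bears N2 and C5. Reading the drawing, C4-C3 breaks and C5-N2 breaks, while C5-C4 forms and N2-C3 forms. The reacting atoms close a ring of four atoms at the transition state.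

What would one say without a calculation? The forecaster reasoned that this is a swap of two ordinary single bonds with nothing in the ring to relay the electrons. It reasoned that both old bonds would have to stretch a long way before the new partners could bind, so the climb should be that of a disfavoured exchange. The forecaster thought that the lone pair on the amino nitrogen could begin to engage the vinyl carbon, so that the new carbon-nitrogen contact should run somewhat ahead of the new carbon-carbon bond. It expected both that contact and the breaking carbon-carbon bond to be clearly stretched at the saddle point.

Now the height. The optimised saddle point comes with a 94.9 kcal/mol barrier in electronic energy above the separated molecules at ωB97M-V/def2-TZVP//B3LYP-D3(BJ)/def2-SVP in the gas phase. The blind forecast of 75.0 kcal/mol for the barrier in electronic energy above the separated molecules at ωB97M-V/def2-TZVP//B3LYP-D3(BJ)/def2-SVP in the gas phase lies 19.9 kcal/mol under the calculated value.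

Where do the four atoms stand at that point? The geometry has C5-C4 at 2.27 Å and N2-C3 at 1.48 Å and C4-C3 at 2.08 Å and C5-N2 at 1.53 Å at the transition state. On the breaking bond of partner A, the forecast of 2.10 Å for C4-C3 is 0.02 Å longer than the calculated value and counts as a hit. For the new bond to nitrogen: the forecast of 2.02 Å for N2-C3 is 0.54 Å longer than the calculated value.

How far has each bond changed? A definition is needed here: bond orders are Wiberg bond orders in the IAO basis and charges are IAO charges, at B3LYP-D3(BJ)/def2-SVP. In the calculation, N2-C3 has made 78% of its change in bond order at the transition state, and C4-C3 has made 64% of its change in bond order. For the remaining pair, C5-C4 has made 24% of its change in bond order, and C5-N2 has made 29% of its change in bond order. The guess that both old bonds would stretch a long way before the new partners could bind does not hold for C5-N2, which lags well behind the new N2-C3 bond. What does that make of the position overall? On average the four forming and breaking bonds stand at 49% of their change in bond order, and the transition state is central.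

Which partner pays for the climb? The 88.2 kcal/mol of electronic energy to distort partner A, the 19.7 kcal/mol of electronic energy to distort partner B and the electronic interaction energy of -20.6 kcal/mol between them add up to the barrier of 87.3 kcal/mol in electronic energy above the separated molecules at B3LYP-D3(BJ)/def2-SVP in the gas phase.

In short: a barrier of 94.9 kcal/mol in electronic energy above the separated molecules at ωB97M-V/def2-TZVP//B3LYP-D3(BJ)/def2-SVP in the gas phase; a central transition state.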